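Look at the bonds that have to be made in `CC(C)[C:7]#[N+:4][O-:6].Fc1cc(F)cc([C:1]#[N:2])c1>>CC(C)[c:7]1[n:4][o:6][c:1](-c2cc(F)cc(F)c2)[n:2]1`: C7-N2 forms and O6-C1 forms. As drawn, neither molecule has to lose a bond outright, but C7-N4 and N2-C1 are triple bonds in the reactants and ring bonds in the product. Count the atoms C7, N4, O6, C1 and N2, and you have a ring of five atoms.

Where does the change sit? On C1. In the 3,5-difluorophenyl member, C1 carries the 3,5-difluorophenyl group of `[N:2]#[C:1]c1cc(F)cc(F)c1`. In the propyl member, it carries the propyl group of `CCC[C:1]#[N:2]`. The partner `CC(C)[C:7]#[N+:4][O-:6]` is the same in both. You can see that C1 gains a bond, O6-C1, and that puts the group directly on a reacting atom.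

What does swapping one group for the other do to the barrier? Does it reach only the bond at C1, or also C7-N2, where N2 is the neighbour of C1? And where does each step end?

A word on the energies: unless the sentence names something else, read every energy as electronic energy at ωB97M-V/def2-TZVP on geometries from B3LYP-D3(BJ)/def2-SVP in the gas phase and every barrier as measured from the separated molecules. How high is the barrier, then? In the calculation, going from the 3,5-difluorophenyl member to the propyl member raises the barrier in electronic energy above the separated molecules at ωB97M-V/def2-TZVP//B3LYP-D3(BJ)/def2-SVP in the gas phase by 1.4 kcal/mol, from 11.2 kcal/mol to 12.6 kcal/mol.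

Now open the two transition states and go through them bond by bond. The bond orders are of Wiberg's kind, in the IAO basis and the charges are IAO charges, at B3LYP-D3(BJ)/def2-SVP. Where on the path does each member stand? The transition state is early in both members.

Start with O6-C1, the bond that forms at the atom carrying the changed group. How far has it come, and what charges do you find on O6 and C1? Then take C7-N2 and ask the same of it, with C7 and N2. Set side by side, the two members are about the same in the share of its change in bond order that C7-N2 has made, the share of its change in bond order that O6-C1 has made, the charge on C7, the charge on O6, the charge on N2 and the charge on C1, all at the transition state.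

Now follow each path to its end, `CC(C)c1noc(-c2cc(F)cc(F)c2)n1` for the 3,5-difluorophenyl member and `CCCc1nc(C(C)C)no1` for the propyl member. What does closing the ring give you? The reaction energy in electronic energy between the separate, relaxed molecules of the two sides at ωB97M-V/def2-TZVP//B3LYP-D3(BJ)/def2-SVP in the gas phase for the 3,5-difluorophenyl member, -62.7 kcal/mol, is lower than that for the propyl member, -59.4 kcal/mol.

One more look at the two barriers. Compare this pair for yourself with the pair you met above: the barrier in electronic energy above the separated molecules at B3LYP-D3(BJ)/def2-SVP in the gas phase for the 3,5-difluorophenyl member, 7.9 kcal/mol, is lower than that for the propyl member, 9.6 kcal/mol.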